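The bonds to be made and broken are read from the labelled atoms of `C[C:8](C)=[S+:3][O-:2].C[C:4]#[C:5]c1ccc(F)cc1>>C[C:8]1(C)[S:3][O:2][C:5](c2ccc(F)cc2)=[C:4]1C`. As drawn, from left to right, this step is a 1,3-dipolar cycloaddition of a sulfine (a thiocarbonyl oxide) to an alkyne.

The sulfine `C[C:8](C)=[S+:3][O-:2]` is a chain of three atoms: C8, S3 and O2. C8 carries two methyl groups and no hydrogen, and a double bond joins it to S3. S3 bears a formal positive charge and has only C8 and O2 as neighbours. O2, the end of the chain, bears a formal negative charge. The alkyne `C[C:4]#[C:5]c1ccc(F)cc1` brings two reacting atoms, C4 and C5, joined by a triple bond. It is internal and unsymmetrical: C4 carries a methyl group, C5 carries a para-fluorophenyl group, and neither bears hydrogen.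

Two bonds form, one at each end of the chain. C8-C4 joins the dimethyl-substituted carbon of the sulfine to the methyl-bearing alkyne carbon, and O2-C5 joins the terminal oxygen to the aryl-bearing alkyne carbon. C8-S3 drops to a single bond, and C4-C5 drops to a double bond. No bond is broken outright as drawn, and a single line joins S3 and O2 on both sides of the reaction. The product `C[C:4]1=[C:5](c2ccc(F)cc2)[O:2][S:3][C:8]1(C)C` holds a neutral ring of five atoms in which C8, now saturated, keeps its two methyl groups, S3 has single bonds to C8 and O2, and C4 and C5 keep their methyl and aryl groups across a ring double bond.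

Counted from the separated molecules: electronic energies, gas phase, geometries from B3LYP-D3(BJ)/def2-SVP throughout. -10.4 kcal/mol: by so much this step's barrier moves from B3LYP/def2-SVP, 26.1 kcal/mol, to B3LYP-D3(BJ)/def2-SVP, 15.7 kcal/mol. Of its class 511 steps are computed alike: for them that move has a median of -8.9 kcal/mol, and eight of ten lie between -10.6 kcal/mol and -6.8 kcal/mol: this step lies inside that span. What to allow for on a next step of this class computed alike: 2.1 kcal/mol around the barrier at B3LYP/def2-SVP with the class's median added, as in eight of ten or more of these steps. For this step the sum is 17.2 kcal/mol and the barrier at B3LYP-D3(BJ)/def2-SVP 15.7 kcal/mol: 1.5 kcal/mol apart, within the allowance. A basis as small as def2-SVP describes oxidised sulfur poorly. With the geometries unchanged, a better level, ωB97M-V/def2-TZVP, gives this step a barrier of 26.0 kcal/mol.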